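The reaction as drawn is `c1nc2ccccc2n1C(=S)SC[CH:5]=[CH2:4].C1CCCCC1[C:7]#[N+:9][O-:2]>>C1CC(CCC1)[C:7]1=[N:9][O:2][C@H:5](CSC(=S)n2c3ccccc3nc2)[CH2:4]1`. Read left to right, the step is a cycloaddition of a nitrile oxide to a terminal alkene. In the substrate, C4-C5 is the double bond of a terminal alkene, with C4 as its methylene end and C5 joined to a methylene group on sulfur. That sulfur is bonded to the carbon of a thiocarbonyl group attached to a nitrogen of a benzimidazole. In the cyclohexyl nitrile oxide, the cyclohexyl ring is attached to C7, C7 is triply bonded to N9, and N9 carries O2. Two bonds form, C4-C7 and C5-O2, while C4-C5 turns into a single bond and C7-N9 into a double bond. The product holds a new five-membered ring.

The forecaster had the drawings, the bonds that change, the method and the questions, and no number. The forecaster judged the alkene unactivated because a methylene would keep the sulfur out of conjugation with the pi bond. The forecaster thought the benzimidazole and thiocarbonyl groups would be spectators to the bond changes. Those groups should nevertheless bind the nitrile oxide in the gas phase before reaction. Some of that contact should be lost at the saddle point, and the forecaster reasoned that this loss would add to the barrier. Bending the linear nitrile oxide should cost energy as well, and the forecaster assumed that this distortion would be the main cost. The forecaster reasoned that nitrile oxides would be reactive, and it added the lost contact to arrive at its barrier. The forecaster expected C4-C7 to be the shorter forming bond at the transition state. It reasoned that terminal C4 would meet C7 with favourable carbon-carbon overlap. It expected C5-O2 to be longer because substituted C5 and a longer-range oxygen contact would hold that bond back.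

The origin of energies and structures is a neural network potential, OrbMol v2. The potential imitates ωB97M-V with def2-TZVPD. Geometries and energies both carry a correction from a small network trained on like steps at the potential's target DFT level. Barriers count from the two partners' complex, as gas-phase electronic energy. For the addition of the nitrile oxide across the alkene, the calculation yields an activation barrier of 17.2 kcal/mol. The blind forecast of 15.0 kcal/mol for the barrier was 2.2 kcal/mol too low. The step as a whole carries a reaction energy that comes to -43.1 kcal/mol from the first minimum to the last. A single conformer and arrangement of the partners was followed, and a lower one may exist.

Next come the bonds themselves. GFN2-xTB gave the Wiberg bond orders and the charges. Within the two reacting molecules, the saddle point shows a C4-C5 bond order of 1.67 in the transition structure, a C7-N9 bond order of 2.11 and an N9-O2 bond order of 1.35. Between them, the same structure has a C4-C7 bond order of 0.28 and a C5-O2 bond order of 0.20. The ring of the product has C4-C7 measuring 1.51 Å at the product end and C5-O2 measuring 1.44 Å at the product end of the path. For the carbon end of the new ring, the computed saddle point has C4-C7 measuring 2.16 Å at the saddle point. The forecast of 2.25 Å for C4-C7 proved 0.09 Å too long. For the oxygen end, the same structure has a C5-O2 distance of 2.25 Å in the transition structure. The forecast of 2.38 Å for C5-O2 turned out 0.13 Å too long.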